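`CC(C)(C)[N+:9](=[CH2:5])[O-:1].FC(F)(F)[C:6]#[CH:2]`

Student: How does this cycloaddition run along its path, and where does its transition state lie?

Let us begin with the bonds. C5-C2 forms, and O1-C6 forms. Those are the two new bonds, and they join the two partners into a ring. Here are the partners with their labels: `CC(C)(C)[N+:9](=[CH2:5])[O-:1]` and `FC(F)(F)[C:6]#[CH:2]`. In the first molecule, C5 is a methylene carbon doubly bonded to N9. N9 carries a formal positive charge and the tert-butyl group. O1 sits on N9 with a formal negative charge. In the second molecule, C2 is the end of the triple bond that bears a hydrogen, and C6 is the end that bears the trifluoromethyl group.

Now the product, `CC(C)(C)[N:9]1[CH2:5][CH:2]=[C:6](C(F)(F)F)[O:1]1`. Its ring has five members, which are O1, N9, C5, C2 and C6. C5-N9 drops to a single bond. C2-C6 is a triple bond in the alkyne and a double bond in the ring. The formal charges on N9 and O1 are gone in the drawing. At the saddle point the reacting atoms form a ring of five atoms.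

That leaves several open questions. How high is the barrier? Where on the path does the transition state lie? Where do the two new bonds stand at each point? Does an intermediate interrupt the path?

Two conventions come before any number. For the energies, energies are given in electronic energy at B3LYP-D3(BJ)/def2-SVP in the gas phase, unless something else is named, and a barrier is counted from the complex of the two partners. For the bonding, by bond order is meant the Wiberg bond order in the IAO basis, by charge the IAO charge.

Start at the reactant end and look at the two gaps that must close, from C5 to C2 and from O1 to C6. In the computed path, 3% into the stretch of the path in which the bonds change, the electronic energy at B3LYP-D3(BJ)/def2-SVP in the gas phase stands at 3.3 kcal/mol above the complex of the two partners; C5-C2 is 2.69 Å long (bond order 0.07), O1-C6 is 2.42 Å long (0.08).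

Next, ask for the top of the profile. According to the calculation, the transition state lies at 40% of the stretch of the path in which the bonds change. Keep your eye on the same two contacts there: 40% into the stretch of the path in which the bonds change, the electronic energy at B3LYP-D3(BJ)/def2-SVP in the gas phase stands at 9.2 kcal/mol above the complex of the two partners; C5-C2 is 2.21 Å long (bond order 0.34), O1-C6 is 2.09 Å long (0.30). On the position of this point, judged by how far the bond changes have come, the transition state is early. The top of the path corresponds to a 9.2 kcal/mol barrier in electronic energy above the complex of the two partners at B3LYP-D3(BJ)/def2-SVP in the gas phase. A single-point energy on the same geometries yields a 12.1 kcal/mol barrier in electronic energy above the complex of the two partners at ωB97M-V/def2-TZVP//B3LYP-D3(BJ)/def2-SVP in the gas phase.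

You asked, in effect, how the two new bonds proceed. The computed bond orders mark a midpoint for each. For the carbon-carbon bond, C5-C2 reaches half of its change at 52% of the stretch of the path in which the bonds change. For the carbon-oxygen bond, O1-C6 reaches half of its change at 59% of that stretch. As for an intermediate, the path runs in one stage.

Finally, go beyond the saddle point toward the ring. Look again at both new bonds, at their lengths and their bond orders, and at where the energy now stands relative to the complex. On the product side, 76% into the stretch of the path in which the bonds change, the electronic energy at B3LYP-D3(BJ)/def2-SVP in the gas phase stands at 11.8 kcal/mol below the complex of the two partners; C5-C2 is 1.74 Å long (bond order 0.84), O1-C6 is 1.73 Å long (0.75).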